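The nitrogen reactant, `[CH2:7]=[NH+:4][CH2-:9]`, is a chain of three heavy atoms. N4 stands in the middle, carries one hydrogen and a formal positive charge, and is double-bonded to C7; on its other side lies C9, which carries a formal negative charge. C7 and C9 each bear two hydrogens and no other group. The alkene, `C[C:8](C)=[CH:5]C1OCCO1`, joins C8 and C5 by its double bond. C8 bears two methyl groups and no hydrogen; C5 bears one hydrogen and a ring substituent. That substituent is a ring of five atoms, two of them oxygen, attached through the carbon that lies between the two oxygens. The whole step is drawn as `[CH2:7]=[NH+:4][CH2-:9].C[C:8](C)=[CH:5]C1OCCO1>>C[C:8]1(C)[CH2:7][NH:4][CH2:9][C@@H:5]1C1OCCO1`. As drawn, from left to right, this step is a 1,3-dipolar cycloaddition of an azomethine ylide to an alkene. The drawing names the bonds that change. C7-C8 forms and C9-C5 forms, which ties each methylene end to one alkene carbon: C7 to the carbon with the two methyl groups, C9 to the carbon with the ring substituent. C7-N4 drops to a single bond, and C8-C5 drops to a single bond. The formal charges on N4 and C9 are absent from the product, where N4 keeps its one hydrogen and C5 is drawn with a defined configuration. The product carries a new ring of five atoms, one of them nitrogen. Unless the sentence names something else, read every energy as electronic energy at B3LYP-D3(BJ)/def2-SVP in the gas phase and every barrier as measured from the complex of the two partners. By bond order is meant the Wiberg bond order in the IAO basis. For the atom pairs C7 with C8 and C9 with C5, the point at 25% of the stretch of the path in which the bonds change has an electronic energy at B3LYP-D3(BJ)/def2-SVP in the gas phase of 3.9 kcal/mol above the complex of the two partners, with 2.61 Å for C7-C8 (bond order 0.14), 2.70 Å for C9-C5 (0.13). Where does the transition state lie? The transition state lies at 37% of the stretch of the path in which the bonds change. How high does the barrier stand? The calculation gives a barrier of 4.7 kcal/mol at B3LYP-D3(BJ)/def2-SVP in the gas phase, in electronic energy, above the complex of the two partners. Beside it stands a barrier of 5.5 kcal/mol at ωB97M-V/def2-TZVP//B3LYP-D3(BJ)/def2-SVP in the gas phase, in electronic energy, above the complex of the two partners. How far have the two forming bonds come at the transition state? Early or late is judged here by the bond orders: on average the two forming bonds have come 24% of their way at the transition state (early under 40%, late over 60%), which makes it early; the place on the way, in per cent of the stretch, is a second measure. The path runs in one stage. Turning to C7-C8 and C9-C5 once more, the point at 100% of the stretch of the path in which the bonds change has an electronic energy at B3LYP-D3(BJ)/def2-SVP in the gas phase of 49.3 kcal/mol below the complex of the two partners, with 1.64 Å for C7-C8 (bond order 0.92), 1.75 Å for C9-C5 (0.91). From the point at 100% of that stretch the energy has 9.9 kcal/mol yet to fall to the minimum at the product end of the path. The step as a whole comes out with a reaction energy of -59.2 kcal/mol at B3LYP-D3(BJ)/def2-SVP in the gas phase, in electronic energy, between the minima at the two ends of the path. For steps of this kind the more reliable ωB97M-V/def2-TZVP puts the reaction energy about 9 kcal/mol lower than B3LYP-D3(BJ)/def2-SVP does, which would make it about -68 kcal/mol for this step.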